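In `CC(=O)/[CH:2]=[N+:6](/C)[O-:3].c1ccc([C:5]#[CH:7])nc1>>CC(=O)[C@H:2]1[N:6](C)[O:3][CH:7]=[C:5]1c1ccccn1`, C2 bears an acetyl group and one hydrogen and is double-bonded to N6. N6 carries a methyl group and O3, with a formal positive charge on N6 and a formal negative charge on O3. In the other molecule, C5 bears a pyridyl ring and is triple-bonded to C7, a terminal carbon that bears a hydrogen. On the right of the arrow, C2-C5 and O3-C7 are new bonds, C2-N6 drops to a single bond, and C5-C7 drops to a double bond. The product holds a five-membered ring of C2, N6, O3, C7 and C5, with the acetyl group on C2 and the pyridyl ring on C5. As drawn, from left to right, this step is a 1,3-dipolar cycloaddition of a nitrone to an alkyne.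

From the structures one would expect the acetyl group to lower the dipole's unoccupied orbital and to make C2 the more electrophilic end. The forecaster reasoned that the pyridyl ring should stabilize developing charge at C5. The forecaster argued that the linear alkyne must bend, so it should react somewhat more slowly than a comparable alkene. A barrier of ordinary height for an activated nitrone and an aryl alkyne was expected. The forecaster reasoned that two sigma bonds would replace two pi bonds, and it expected a step that runs downhill. It thought that the weak nitrogen-oxygen bond would limit the gain, and it assumed that the acetyl group would give up conjugation with the dipole at some cost to the driving force.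

For the calculated numbers, unless the sentence names something else, read every energy as electronic energy at ωB97M-V/def2-TZVP on geometries from B3LYP-D3(BJ)/def2-SVP in the gas phase and every barrier as measured from the separated molecules. In the transition state the acetyl carbonyl group is s-trans to the reacting C2-N6 double bond, and the reacting atoms form a ring of five atoms. The calculation finds a barrier that comes to 9.6 kcal/mol in electronic energy above the separated molecules at ωB97M-V/def2-TZVP//B3LYP-D3(BJ)/def2-SVP in the gas phase. On this height, the blind forecast of 15.0 kcal/mol for the barrier in electronic energy above the separated molecules at ωB97M-V/def2-TZVP//B3LYP-D3(BJ)/def2-SVP in the gas phase lies 5.4 kcal/mol over the calculated value.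

Adding zero-point energy brings a barrier that comes to 10.3 kcal/mol in electronic energy with zero-point energy above the separated molecules at ωB97M-V/def2-TZVP//B3LYP-D3(BJ)/def2-SVP in the gas phase. The enthalpy of activation is the heat content of the saddle point minus that of the starting molecules, with zero-point and thermal motion included in both. Its value is a barrier that comes to 10.0 kcal/mol in enthalpy above the separated molecules at ωB97M-V/def2-TZVP//B3LYP-D3(BJ)/def2-SVP in the gas phase. Passing to free energy brings a barrier that comes to 22.7 kcal/mol in free energy (harmonic, 1 atm) above the separated molecules at ωB97M-V/def2-TZVP//B3LYP-D3(BJ)/def2-SVP in the gas phase. Treating the low modes differently yields a barrier that comes to 24.0 kcal/mol in free energy (low modes after Grimme, 1 atm) above the separated molecules at ωB97M-V/def2-TZVP//B3LYP-D3(BJ)/def2-SVP in the gas phase. A new standard state gives a barrier that comes to 20.8 kcal/mol in free energy (harmonic, 1 M) above the separated molecules at ωB97M-V/def2-TZVP//B3LYP-D3(BJ)/def2-SVP in the gas phase. With both choices made, the result is a barrier that comes to 22.1 kcal/mol in free energy (low modes after Grimme, 1 M) above the separated molecules at ωB97M-V/def2-TZVP//B3LYP-D3(BJ)/def2-SVP in the gas phase.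

The count can also start from the complex of the two partners, the minimum at the reactant end of the path. From this zero the calculation has a barrier that comes to 17.7 kcal/mol in electronic energy above the complex of the two partners at ωB97M-V/def2-TZVP//B3LYP-D3(BJ)/def2-SVP in the gas phase. The free-energy counterpart is a barrier that comes to 19.4 kcal/mol in free energy (harmonic, 1 M) above the complex of the two partners at ωB97M-V/def2-TZVP//B3LYP-D3(BJ)/def2-SVP in the gas phase. For the level that supplied the geometries, counted from the complex of the two partners the barrier in electronic energy at B3LYP-D3(BJ)/def2-SVP in the gas phase is 10.7 kcal/mol higher than counted from the separated molecules. Keep basis-set superposition in mind: with a double-zeta basis, partners that sit close use each other's basis functions, so the complex and the saddle point both come out a few kcal/mol too low relative to the separated molecules.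

What remains is where the step leads. The path ends with a reaction energy that comes to -44.8 kcal/mol in electronic energy between the minima at the two ends of the path at ωB97M-V/def2-TZVP//B3LYP-D3(BJ)/def2-SVP in the gas phase. The geometry level has a reaction energy that comes to -41.5 kcal/mol in electronic energy between the minima at the two ends of the path at B3LYP-D3(BJ)/def2-SVP in the gas phase. The two sides show a reaction energy that comes to -54.4 kcal/mol in electronic energy between the separate, relaxed molecules of the two sides at ωB97M-V/def2-TZVP//B3LYP-D3(BJ)/def2-SVP in the gas phase. The blind forecast of -32.0 kcal/mol for the reaction energy in electronic energy between the separate, relaxed molecules of the two sides at ωB97M-V/def2-TZVP//B3LYP-D3(BJ)/def2-SVP in the gas phase lies 22.4 kcal/mol over the calculated value.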